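`COC(=O)[C:3](C)=[N+:5]=[N-:6].FC(F)(F)[C:8]#[CH:2]>>COC(=O)[C@:3]1(C)[N:5]=[N:6][C:8](C(F)(F)F)=[CH:2]1`

`C[C:3](c1ccccc1)=[N+:5]=[N-:6].FC(F)(F)[C:8]#[CH:2]>>C[C@:3]1(c2ccccc2)[N:5]=[N:6][C:8](C(F)(F)F)=[CH:2]1`

The pair shown is made of two reactions of a single class: each time, from left to right as drawn, a 1,3-dipolar cycloaddition of a diazo compound to an alkyne.

Single change: the methoxycarbonyl member carries a methoxycarbonyl group on C3 where the phenyl member carries a phenyl group. The rest of the drawing is shared, so one account does for both.

Left-hand side, two molecules. One is the diazo compound: C3 bears a methyl group and the changed group and is double-bonded to N5, which is double-bonded to N6, with a formal plus charge on N5 and a formal minus charge on N6. The other is the alkyne: C8 triple-bonded to C2, with a trifluoromethyl group on C8 and a hydrogen on C2.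

Right-hand side, one molecule, with a ring of five atoms running C3, N5, N6, C8, C2 and back to C3. Two bonds are new: C3-C2 and N6-C8. No bond breaks as drawn. C3-N5 drops to a single bond. C2-C8 drops to a double bond. The formal charges on N5 and N6 are gone.

The changed group stands directly on C3, an atom whose bonds change, on both sides: on the diazo carbon at the left, on a ring carbon bonded to N5 and C2 at the right. It is joined to C3 through its carbonyl carbon in the methoxycarbonyl member and through a ring carbon in the phenyl member. The new bond N6-C8 is further off: N5 stands between C3 and N6, and C2 between C3 and C8.

Only the level changes; the reaction energies stay electronic and in the gas phase; for both members the reaction energy is taken between the separate, relaxed molecules of the two sides, right-hand side less left-hand side; the same structures, those optimised at B3LYP-D3(BJ)/def2-SVP, are used at both levels; lower means further towards the negative; at 1.0 kcal/mol or less apart, two reaction energies are too close to call.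

The methoxycarbonyl member's reaction energy at B3LYP-D3(BJ)/def2-SVP amounts to -49.9 kcal/mol, the phenyl member's to -53.3 kcal/mol; the phenyl member's reaction energy is the lower of the two, by 3.4 kcal/mol.

At ωB97M-V/def2-TZVP, -53.1 kcal/mol is computed as the reaction energy of the methoxycarbonyl member, -57.8 kcal/mol as that of the phenyl member; the two differ by 4.7 kcal/mol, with the phenyl member the lower.

On paper, the phenyl member's reaction forwards and the methoxycarbonyl member's backwards add up to an exchange, whose energy is the phenyl member's reaction energy less the methoxycarbonyl member's.

The shifts from B3LYP-D3(BJ)/def2-SVP to ωB97M-V/def2-TZVP are -3.2 kcal/mol (the methoxycarbonyl member) and -4.5 kcal/mol (the phenyl member): the difference goes from -3.4 kcal/mol to -4.7 kcal/mol, a change of 1.3 kcal/mol.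

For this class the count runs over 566 pairs, which draw on 491 reactions: one reaction energy shifts by 2.5 kcal/mol and a pair's difference by 0.5 kcal/mol (median sizes); in eight pairs out of ten the difference changes by 1.4 kcal/mol at most; 448 pairs can be ranked at B3LYP-D3(BJ)/def2-SVP, and at ωB97M-V/def2-TZVP the ranking is unchanged in 405, reversed in 11 and lost, as too close, in 32; this pair was itself counted for the class.

If a further pair from the class is to be judged, take the difference at ωB97M-V/def2-TZVP to be its value at B3LYP-D3(BJ)/def2-SVP: within 1.4 kcal/mol of that value eight times out of ten; of the 448 ranked pairs the ranking survives in 405; one reaction energy alone shifts by 2.5 kcal/mol in the median, at least double the 0.5 kcal/mol of a difference; agreement between the two settings is counted; the accuracy of either level is a separate matter.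

Carried over unchanged, this pair's difference would be off by 1.3 kcal/mol, within the 1.4 kcal/mol allowed; and the phenyl member keeps the lower reaction energy from B3LYP-D3(BJ)/def2-SVP to ωB97M-V/def2-TZVP.

How often such an estimate holds was counted on some computed cases of the class; for further cases it may hold less often.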